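Which bonds have to be made and broken in `[Cl:1][C:8][Cl:2].COC(=O)[C:5]1=[CH:6]CCCC1=O>>COC(=O)[C@:5]12C(=O)CCC[C@H:6]1[C@:8]2([Cl:1])[Cl:2]`?

The step drawn here, read from left to right, is an addition of a singlet carbene to an alkene (cyclopropanation).

Good question to start from, so let us take it atom by atom. Two bonds are new on the product side, C8-C5 and C8-C6, and both run from the same carbon. No bond breaks outright, and no atom leaves: C5-C6, the double bond of the alkene, drops to a single bond.

Now the left side. C8 is the carbene carbon of dichlorocarbene, `[Cl:1][C:8][Cl:2]`, and its only neighbours are the chlorine atoms Cl1 and Cl2. The alkene partner, `COC(=O)[C:5]1=[CH:6]CCCC1=O`, is a six-membered ring with one ketone carbonyl. C5 bears the methyl ester group and is bonded to the ketone carbon of the ring; C6 bears one hydrogen and is bonded to a methylene carbon of the ring.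

On the right stands one molecule, `COC(=O)[C@]12C(=O)CCC[C@H]1C2(Cl)Cl`. C5, C6 and C8 make up a three-membered ring, which shares C5-C6 with the six-membered ring. C5 has four carbon neighbours there: C6, C8, the ester carbon and the ketone carbon. C6 has three, C5, C8 and the methylene carbon, beside its hydrogen.

The comparison is of electronic energies in the gas phase; the geometries come from B3LYP-D3(BJ)/def2-SVP and stay the same at both levels; each reaction energy is taken between the separate, relaxed molecules of the two sides. The reaction energy of this step is -56.2 kcal/mol at B3LYP/def2-SVP, -65.3 kcal/mol at B3LYP-D3(BJ)/def2-SVP; the shift is -9.1 kcal/mol. Within the class, over 134 counted steps, the shift has a median of -4.2 kcal/mol, eight of ten from -7.1 kcal/mol to -3.4 kcal/mol; this step is among those counted and lies under that span. With a further step of this class in hand, take 4.2 kcal/mol off its reaction energy at B3LYP/def2-SVP to estimate the one at B3LYP-D3(BJ)/def2-SVP, usually to within 2.9 kcal/mol, that span's farthest reach from its median; the margin is on the shift between the two levels alone, not on how accurate either level is. For this step the rule yields -56.2 kcal/mol less 4.2 kcal/mol, that is -60.4 kcal/mol; at B3LYP-D3(BJ)/def2-SVP the calculation gives -65.3 kcal/mol, 4.9 kcal/mol away, outside the margin.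

How often such an estimate holds was counted on some computed cases of the class; for further cases it may hold less often.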